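`O=[S@@:9](c1ccccc1Cl)[O:3][CH2:5][C:1]#[CH:2]`

On sulfur sits a benzene ring with a chlorine on the ring carbon next to the one bonded to sulfur, and on the oxygen O3 sits a methylene carbon that carries a terminal alkyne, in `O=[S@@:9](c1ccccc1Cl)[O:3][CH2:5][C:1]#[CH:2]>>O=[S@:9](c1ccccc1Cl)([CH:2]=[C:1]=[CH2:5])=[O:3]`. The step drawn here, read from left to right, is a [2,3] rearrangement of a propargyl sulfinate to an allenyl sulfone. The left-hand molecule is the sulfinate: S9 carries the ring, a doubly bonded oxygen without a label and the singly bonded O3, and it is drawn with a defined configuration. O3 is bonded to C5, which bears two hydrogens and is joined to C1. C1 has no hydrogen and is triply bonded to C2, which bears one hydrogen. The right-hand molecule is the sulfone: S9 carries the ring, two doubly bonded oxygens and C2. Its three-carbon chain is the allene, with C2 and its one hydrogen at one end, C1 in the middle with none, and C5 as a methylene at the other end. The new bond on the product side is C2-S9, which joins the two ends of the chain S9, O3, C5, C1, C2. C5-O3 is gone. O3-S9 rises to a double bond. C1-C5 rises to a double bond, and C2-C1, triple on the left, is a double bond on the right. Electronic energies in the gas phase are used throughout; a reaction energy is the difference between the reactant and the product, each at its lowest located minimum; the two levels differ in how the energy is computed, not in the structures: the geometries are those of B3LYP-D3(BJ)/def2-SVP. This step's reaction energy is -9.6 kcal/mol at M06-2X/def2-TZVP and -12.2 kcal/mol at ωB97M-V/def2-TZVP; the shift is -2.6 kcal/mol. Over 78 counted steps of this class, the shift has its median at -3.1 kcal/mol; -3.6 kcal/mol to -2.5 kcal/mol holds eight of ten; among those counted, this step lies inside that span. With a further step of this class in hand, take 3.1 kcal/mol off the value at M06-2X/def2-TZVP, and the result estimates that step's reaction energy at ωB97M-V/def2-TZVP, with a margin of 0.6 kcal/mol, as far as that span reaches from the median; that margin is on the change of level alone. Worked on this step, -9.6 kcal/mol less 3.1 kcal/mol makes -12.7 kcal/mol, where ωB97M-V/def2-TZVP gives -12.2 kcal/mol, 0.5 kcal/mol away, inside the margin.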